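Start with what you can read off the structures as drawn: `CCO[C:7](/[CH:4]=[N:1]/C)=[CH:2]/[O:5][SiH:9](C)C>>CCO/[C:7](=[CH:4]/[N:1](C)[SiH:9](C)C)[CH:2]=[O:5]`. The step drawn here, read from left to right, is a 1,5-shift of a silyl group from oxygen to nitrogen.

What sits on the oxygen end? O5 carries the silyl group, and Si9 bears one hydrogen and two methyl groups. O5 is also bonded to C2, a carbon with one hydrogen, and C2 is joined by a double bond to C7, which makes this end an enol silyl ether. And what sits on C7? It bears an ethoxy group, bonded through its oxygen, and its third neighbour is C4. C4 bears one hydrogen and is joined by a double bond to N1, which carries a methyl group. That end of the molecule is an imine, and its nitrogen has no silyl group in the reactant.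

Now count along the chain: O5, C2, C7, C4, N1. That makes five atoms, with oxygen at one end and nitrogen at the other, and the bonds along it run single, double, single, double. The ethoxy group stands on the middle atom of the chain.

Which bonds have to change? At the silicon, N1-Si9 forms and O5-Si9 breaks. What happens in the chain between them? C2-O5 rises to a double bond and C4-C7 rises to a double bond, while N1-C4 drops to a single bond and C7-C2 drops to a single bond. The ethoxy group, the methyl group on N1 and the three substituents on Si9 keep their bonds as drawn.

What is new in the product, `CCO/[C:7]([CH:2]=[O:5])=[CH:4]/[N:1](C)[SiH:9](C)C`? C2 is now an aldehyde carbon, and N1 is the nitrogen of an enamine, bearing the silyl group and its methyl group.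

Both barriers count from the reactant at its lowest located minimum, at B3LYP-D3(BJ)/def2-SVP, with geometries and harmonic frequencies of that level, as an ideal gas at 298.15 K and 1 atm; in this class one molecule passes through the saddle point. Added here are the changes in zero-point energy and thermal enthalpy and the entropy term, which is minus the temperature times the change in entropy. In electronic energy 4.8 kcal/mol, in free energy 8.3 kcal/mol: this reaction's correction comes to +3.5 kcal/mol. By itself the entropy term is +3.9 kcal/mol: on one molecule's way to the saddle point, translation and nearly all rotation stay as they were. 46 reactions counted for the class: a median correction of +2.3 kcal/mol, four in five between +1.7 kcal/mol and +3.6 kcal/mol; here it lies inside that range. Adding 2.3 kcal/mol to the electronic barrier of each of these reactions gave the one in free energy to within 1.3 kcal/mol in at least four cases in five: the margin to keep. This reaction's own sum, 7.1 kcal/mol, misses the computed 8.3 kcal/mol by 1.2 kcal/mol: inside the margin.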